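How much does the barrier of this ring closure differ from one level of theory to the next?

Good question, and we can take it slowly, starting from the drawing itself. Look at the groups in `C[C:6](=[C:1](C)C)/[C:8](O)=[CH:5]/O>>C[C:6]1=[C:8](O)[CH:5](O)[C:1]1(C)C`. C1 carries two methyl groups and C6 carries one methyl group; C8 carries a hydroxyl group, and C5 carries a hydroxyl group and a hydrogen. C6 and C8 are joined by a single bond, which links the two double bonds of the chain. C1-C5 forms, and this one new bond closes a four-membered carbon ring. C8-C5 drops to a single bond, C8-C6 rises to a double bond, and C6-C1 drops to a single bond.

The calculation located the saddle point of this step, and the minima on both sides, at B3LYP-D3(BJ)/def2-SVP; at that saddle point the reacting atoms form a ring of four atoms. Every other level here is a single point on those same structures. Three questions are open. How high is the barrier at the level of the geometry? What do the other two levels give? And how far does each of them stand from the level of the geometry?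

The level is B3LYP-D3(BJ)/def2-SVP in the gas phase and the energies are given in electronic energy, unless something else is named; a barrier is counted from the minimum at the reactant end of the path. On the optimised structures the step has a barrier of 32.5 kcal/mol in electronic energy above the minimum at the reactant end of the path at B3LYP-D3(BJ)/def2-SVP in the gas phase. The next level carries the same basis set, and the single point there gives a barrier of 33.0 kcal/mol in electronic energy above the minimum at the reactant end of the path at B3LYP/def2-SVP//B3LYP-D3(BJ)/def2-SVP in the gas phase. The remaining level has another functional and another basis set. Its single point comes to a barrier of 34.0 kcal/mol in electronic energy above the minimum at the reactant end of the path at ωB97M-V/def2-TZVP//B3LYP-D3(BJ)/def2-SVP in the gas phase.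

What about the two ends of the path, taken at the same levels? The level of the geometry has a reaction energy of 3.5 kcal/mol in electronic energy between the minima at the two ends of the path at B3LYP-D3(BJ)/def2-SVP in the gas phase. The single point with the same basis set gives a reaction energy of 3.7 kcal/mol in electronic energy between the minima at the two ends of the path at B3LYP/def2-SVP//B3LYP-D3(BJ)/def2-SVP in the gas phase. The remaining single point gives a reaction energy of 0.2 kcal/mol in electronic energy between the minima at the two ends of the path at ωB97M-V/def2-TZVP//B3LYP-D3(BJ)/def2-SVP in the gas phase.

Now the open question of distance, with the levels in the same order, each set beside the level of the geometry. We begin with the level that shares its basis set. Set against B3LYP-D3(BJ)/def2-SVP, B3LYP/def2-SVP//B3LYP-D3(BJ)/def2-SVP moves the barrier, counted from the minimum at the reactant end of the path, by 0.6 kcal/mol, which counts as about the same, both in electronic energy in the gas phase. That leaves the level with the other functional and the other basis set. Set against B3LYP-D3(BJ)/def2-SVP, ωB97M-V/def2-TZVP//B3LYP-D3(BJ)/def2-SVP raises the barrier, counted from the minimum at the reactant end of the path, by 1.5 kcal/mol, both in electronic energy in the gas phase.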